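`O=[C:4]1[CH:5]=[C:2](C(F)(F)F)[C@@H:6]1C1OCCO1`

A trifluoromethyl group on C2, a dioxolane ring on C6 and a carbonyl oxygen on C4 stand at the reacting atoms of `O=[C:4]1[CH:5]=[C:2](C(F)(F)F)[C@@H:6]1C1OCCO1>>O=[C:4]=[CH:5]/[C:2](C(F)(F)F)=[CH:6]\C1OCCO1`. The step drawn here, read from left to right, is an electrocyclic ring opening of a cyclobutenone to a vinylketene. On the left stands a single four-membered carbocycle that holds a ketone and one carbon-carbon double bond, with the dioxolane ring attached through its carbon between the two oxygens. In that ring C4 is the carbonyl carbon, C5 bears a hydrogen, and C6 bears a hydrogen and is drawn as a stereocentre. On the right stands an open chain with no carbocycle left, and C4 is now the central carbon of the ketene at one end of that chain. The one bond drawn as broken is C4-C6, the ring bond between the carbonyl carbon and the stereocentre. No two atoms become bonded that were apart on the left, and each side is one molecule of the same formula. C4-C5 rises to a double bond, which completes the ketene. C2-C6 rises to a double bond, and C5-C2 drops to a single bond. The trifluoromethyl group now stands on an alkene carbon, C2. The double bond C2-C6 is drawn with a defined geometry, the dioxolane ring on the same side as C5, and C6 is no longer a stereocentre. A single level serves throughout, B3LYP-D3(BJ)/def2-SVP in the gas phase, for geometries and harmonic frequencies too; in this class one molecule becomes another; both reaction energies are differences between the reactant and the product, each at its lowest located minimum, product side less reactant side; 298.15 K, every species an ideal gas at 1 atm. In electronic energy the reaction energy is -4.5 kcal/mol, in free energy -6.3 kcal/mol: this step's correction comes to -1.8 kcal/mol. -1.3 kcal/mol is the entropy term by itself: with the count of molecules unchanged, translation carries over and rotation nearly so; the rest of the correction, -0.5 kcal/mol, is zero-point energy and thermal enthalpy. Over all 14,077 computed steps in which one molecule becomes another, whatever their class, none larger than 26 non-hydrogen atoms, the median of the corrections is 0.0 kcal/mol and four in five fall between -1.7 kcal/mol and +2.8 kcal/mol; where no class is known, nothing is added to the electronic reaction energy; keep a margin of 2.8 kcal/mol. Narrowed to this class (919 counted steps) the median correction is -1.8 kcal/mol and four in five fall between -2.7 kcal/mol and -0.9 kcal/mol; this step lies inside that range. The class's rule gives a further step's reaction energy in free energy as its electronic reaction energy less 1.8 kcal/mol, give or take 0.9 kcal/mol (how far that range reaches from its median); a margin here is on the correction alone, not on the reaction energy's own accuracy. Worked on this step, the rule by the count of molecules keeps -4.5 kcal/mol; computed: -6.3 kcal/mol; 1.8 kcal/mol apart, inside the count's margin of 2.8 kcal/mol. The class's rule on this step: -4.5 kcal/mol less 1.8 kcal/mol gives -6.3 kcal/mol, which is the computed value to the tenth; here the class's rule comes nearer.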